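Exam question: how high is the barrier of this step, and how far does the number differ between three levels of theory?

In `CC(=O)[N-:1]/[N+:2](C)=[N:6]/C` the end nitrogen N1 carries an acetyl group and the formal negative charge. The central nitrogen N2 carries a methyl group and the formal positive charge, and the other end nitrogen, N6, carries a methyl group too. In `C[C:8]#[C:5]Br` the two ends of the triple bond are C5, which carries bromine, and C8, which carries a methyl group. The step as drawn is `CC(=O)[N-:1]/[N+:2](C)=[N:6]/C.C[C:8]#[C:5]Br>>CC(=O)[N:1]1[N:2](C)[N:6](C)[C:5](Br)=[C:8]1C`. As drawn, from left to right, this step is a 1,3-dipolar cycloaddition of an azimine to an alkyne.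

Two bonds form: N6-C5 joins the methyl-bearing nitrogen to the bromine-bearing carbon, and N1-C8 joins the acetyl-bearing nitrogen to the methyl-bearing carbon. N6-N2 drops to a single bond, and C5-C8 drops to a double bond. At the saddle point the reacting atoms form a ring of five atoms. The saddle point and the minima on both sides were optimised at B3LYP-D3(BJ)/def2-SVP, and the other two levels are single points on those geometries.

What does leaving the geometry's own level do to the barrier, and how high is the barrier at each level? What follows is electronic energy at B3LYP-D3(BJ)/def2-SVP in the gas phase wherever nothing else is named, with each barrier counted from the separated molecules.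

Start with the level that keeps the basis set of the geometry's own level. Going from B3LYP-D3(BJ)/def2-SVP to PBE0-D3(BJ)/def2-SVP//B3LYP-D3(BJ)/def2-SVP, in electronic energy in the gas phase, moves the barrier, counted from the separated molecules, by 0.1 kcal/mol, which counts as about the same. Next take the level that differs in both functional and basis set. Going from B3LYP-D3(BJ)/def2-SVP to ωB97M-V/def2-TZVP//B3LYP-D3(BJ)/def2-SVP, in electronic energy in the gas phase, raises the barrier, counted from the separated molecules, by 6.2 kcal/mol.

Now the barriers themselves, in the same order. With the saddle point and the minima on both sides kept as optimised at B3LYP-D3(BJ)/def2-SVP, the barrier in electronic energy above the separated molecules in the gas phase comes to 4.6 kcal/mol at B3LYP-D3(BJ)/def2-SVP, 4.6 kcal/mol at PBE0-D3(BJ)/def2-SVP and 10.8 kcal/mol at ωB97M-V/def2-TZVP.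

What remains is the energy between the two ends of the step, from `C/N=[N+](\C)[N-]C(C)=O` and `CC#CBr` to `CC(=O)N1C(C)=C(Br)N(C)N1C`. The calculation gives a reaction energy of -70.6 kcal/mol in electronic energy between the separate, relaxed molecules of the two sides at B3LYP-D3(BJ)/def2-SVP in the gas phase. Next comes a reaction energy of -78.3 kcal/mol in electronic energy between the separate, relaxed molecules of the two sides at PBE0-D3(BJ)/def2-SVP//B3LYP-D3(BJ)/def2-SVP in the gas phase. The last entry is a reaction energy of -69.5 kcal/mol in electronic energy between the separate, relaxed molecules of the two sides at ωB97M-V/def2-TZVP//B3LYP-D3(BJ)/def2-SVP in the gas phase.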